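The bonds to account for in `CC(=O)OC[C:6](COC(C)=O)=[CH:3][CH2:9][N:5]=[N+:7]=[N-:4]>>CC(=O)OC[C:6](COC(C)=O)([CH:3]=[CH2:9])[N:4]=[N+:7]=[N-:5]` are N4-C6, which forms, and N5-C9, which breaks. The step drawn here, read from left to right, is a [3,3]-sigmatropic shift of an allylic azide (Winstein rearrangement).

Now the structures. In the reactant, N5 is the azide nitrogen attached to C9, the methylene end of the allyl unit, and N4 is the terminal nitrogen of the same azide, with N7 between them. C6 is the other end of the allyl unit: it carries two side arms, each a methylene bearing an acetate ester, and it has a double bond to C3. In the product, C6 holds both arms, C3 and N4. C3-C6 drops to a single bond, and C9-C3 rises to a double bond. N7 stays bonded to both N4 and N5, so the azide ends up attached through its other terminal nitrogen.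

What has to be known? Does the path pass through an intermediate? What does the saddle point look like, and where does it lie between reactant and product? What does the passage cost?

In the calculation, the path has a single stage. How stretched are the two reacting bonds? The bond to be broken starts with N5-C9 measuring 1.49 Å at the reactant end of the path, and the new bond ends with N4-C6 measuring 1.50 Å at the product end of the path. Between these ends, the optimised structure has 2.10 Å for N4-C6 and 2.16 Å for N5-C9 at the transition state.

Two different bonds need a second gauge, and bond order is one. The charges are IAO charges and the bond orders are of Wiberg's kind, in the IAO basis, at B3LYP-D3(BJ)/def2-SVP. N4-C6 stands at 39% of its change in bond order at the transition state, and N5-C9 stands at 66% of its change in bond order. At the transition state, N5-C9 is further along than N4-C6. The two forming and breaking bonds have made 52% of their change in bond order on average at the transition state.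

And the allyl unit, whose double bond has to move? The saddle point has C9-C3 with a bond order of 1.51 and C3-C6 with a bond order of 1.39. Inside the azide, the saddle point has N7-N4 with a bond order of 1.86 and N5-N7 with a bond order of 1.94.

Where does that place the saddle point between reactant and product? This is a central transition state.

Does charge build up at the two atoms of the new bond? The calculation has N4 with a charge of -0.21 e at the reactant end of the path and N4 with a charge of -0.33 e at the transition state. Beside these stand C6 with a charge of -0.01 e at the reactant end of the path and C6 with a charge of 0.09 e at the transition state.

What remains is the cost of the passage and the place where the step ends. The setting, unless another is named: electronic energy, ωB97M-V/def2-TZVP//B3LYP-D3(BJ)/def2-SVP, the gas phase; a barrier is measured from the reactant at its lowest located minimum. The climb comes out as a 26.3 kcal/mol barrier at ωB97M-V/def2-TZVP//B3LYP-D3(BJ)/def2-SVP in the gas phase, in electronic energy, above the reactant at its lowest located minimum. The step closes with a reaction energy of -1.7 kcal/mol at ωB97M-V/def2-TZVP//B3LYP-D3(BJ)/def2-SVP in the gas phase, in electronic energy, between the reactant and the product, each at its lowest located minimum.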